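Student: Given `C1CCC(N/C(OC(/[CH:3]=[CH:6]/c2ccc(cc2)C)=O)=N\C2CCCCC2)CC1.[cH:9]1o[cH:2][cH:8][cH:5]1>>N(/C(=N\C1CCCCC1)OC([C@@H:3]1[C@@H:2]2[CH:8]=[CH:5][C@@H:9](O2)[C@H:6]1c1ccc(cc1)C)=O)C1CCCCC1`, how do I work through this step from the structures?

Tutor: C6-C9 and C3-C2 are the two bonds that form, and the drawing marks no bond as breaking outright. What gives way is double-bond character. C6-C3, the alkene of the substrate, falls to a single bond. In the furan, C9-C5 and C8-C2 each drop to a single bond, and C5-C8 becomes double. In kind, the step is a Diels-Alder reaction.

Now look at the neighbours of the reacting atoms. C6 carries a hydrogen and the para-methylphenyl ring. C3 carries a hydrogen and a carbonyl carbon. The single-bonded oxygen of that carbonyl group is bonded to a carbon with two nitrogens, one doubly bonded and one singly bonded, and each nitrogen bears a cyclohexyl ring. C9 and C2 each carry a hydrogen and stand on either side of the ring oxygen. In the product that oxygen is a bridge between C9 and C2, and C5 and C8 share a double bond. The neural network potential OrbMol v2 provided the energies and geometries. The potential was built to copy ωB97M-V with def2-TZVPD. Geometries and energies both include a correction from a small network taught on related steps at the potential's target DFT level.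

So the two alkene carbons carry different groups, while the two furan carbons they bond to both sit next to oxygen. That leaves some open questions, and the geometry comes before anything else. Are the two new bonds equally long at the saddle point? C6-C9 at the saddle, 2.06 Å, is shorter than C3-C2, 2.13 Å. For comparison, the product side has C6-C9 measuring 1.56 Å at the product end and a C3-C2 distance of 1.55 Å at the product end of the path.

Lengths are only one measure, so let us add another. Charges and Wiberg bond orders are from GFN2-xTB. What do the new bonds look like at the transition state? The saddle point shows a bond order of 0.40 for C6-C9 at the saddle and a bond order of 0.35 for C3-C2. And the alkene bond of the substrate? That same structure has a bond order of 1.38 for C6-C3. Inside the furan ring the saddle point has a bond order of 1.29 for C9-C5, a bond order of 1.30 for C8-C2 and a bond order of 1.56 for C5-C8.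

Which partner gives up electrons in this structure? The furan has given up electron density at the saddle point, and the substrate has taken up electron density at the transition state.

Only now do we turn to energy: how high is the step, and where does it end? The zero is the complex of both partners, with gas-phase electronic energy. For this step the computation shows an activation barrier of 26.5 kcal/mol. The balance of the whole step is a -4.9 kcal/mol reaction energy between the two end minima. One arrangement and conformer of the partners was followed, and a lower one is not ruled out. The carbonyl group on the alkene lies under the diene (endo), and the other approach is not told here.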